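Bonds to be made and broken are labelled on the atoms of `[H]/N=[C:8](C)\[N:9]=[C:5](\NC)[NH2:7]>>CN[C:5]#[N:9].[H]/N=[C:8](/C)[NH2:7]`: C8-N7 forms, N9-C8 breaks and C5-N7 breaks. The steps of one class all share one pattern of changing bonds between the same elements; in this step a carbon-nitrogen bond forms, two carbon-nitrogen bonds break and a carbon-nitrogen double bond becomes a triple bond; the members are steps that start from one molecule, taken from a public data set and computed anew. Of a structure only the changing bonds, and which of them have an atom in common, decide on membership; 9 non-hydrogen atoms is the largest member's size. The reactant is a neutral open chain in which N9, with no hydrogen of its own, links the two carbons C8 and C5. On one side, C8 is singly bonded to N9 and bears a methyl group and an imine nitrogen with one hydrogen. On the other, C5 is doubly bonded to N9 and bears two further nitrogens: N7, an amino nitrogen with two hydrogens, and the nitrogen of a methylamino group. In the reactant, N7 and C8 are separated along the chain by C5 and N9. The nitrogen N7 changes partner, from C5 to C8, and C5-N9 rises to a triple bond in the same step. At the saddle point the reacting atoms C5, N7, C8 and N9 form a ring of four atoms. One molecule gives two. In `CN[C:5]#[N:9]`, C5 bears the methylamino nitrogen and a triple bond to N9, which ends the molecule with no other substituent. In `[H]/N=[C:8](/C)[NH2:7]`, C8 bears the amino nitrogen N7 beside its methyl group and imine nitrogen. Measured from the minimum at the reactant end of the path, the two barriers share one level, B3LYP-D3(BJ)/def2-SVP, which also gave geometries and harmonic frequencies; the gas counts as ideal, 1 atm, 298.15 K; in this class one molecule passes through the saddle point. From electronic to Gibbs free energy a barrier adds three changes: zero-point energy, thermal enthalpy, and entropy times minus the temperature. In free energy the barrier of this step reads 77.0 kcal/mol, in electronic energy 79.0 kcal/mol: they differ by the correction, -2.0 kcal/mol. Among 36 steps of this class the correction runs from -2.9 kcal/mol to -1.0 kcal/mol in four cases of five, with -1.9 kcal/mol as its median; the step told here lies inside that range. A margin of 1.0 kcal/mol around the electronic barrier less 1.9 kcal/mol took in at least four in five of these steps: keep it for a further step. Tried on this step: 79.0 kcal/mol with 1.9 kcal/mol taken off comes to 77.1 kcal/mol; the calculation gives 77.0 kcal/mol: 0.1 kcal/mol off, inside the margin.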